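Which bonds are made and which are lost, atom by atom, in `Cl[C:5]([CH:4]=[CH2:9])=[CH2:7].CC[C:6](C)=[S:1]>>CC[C@:6]1(C)[CH2:9][CH:4]=[C:5](Cl)[CH2:7][S:1]1`? The step drawn here, read from left to right, is a hetero-Diels-Alder reaction of a diene with a thiocarbonyl compound. C9-C6 forms and C7-S1 forms: these are the two bonds to be made, each joining an end of the diene to the thiocarbonyl group, and no pair of bonded atoms comes apart outright. C6-S1 drops to a single bond. C9-C4 drops to a single bond, and C5-C7 drops to a single bond. C4-C5 rises to a double bond. On the left stands the diene `[CH2:9]=[CH:4][C:5](=[CH2:7])Cl`, whose four-carbon chain runs C7, C5, C4, C9, with chlorine on C5 and methylene ends at C7 and C9. Beside it stands the thiocarbonyl compound `CC[C:6](C)=[S:1]`, with a methyl group and an ethyl group on C6 and with S1 as its sulfur. On the right stands one molecule, `CC[C@:6]1(C)[CH2:9][CH:4]=[C:5](Cl)[CH2:7][S:1]1`, a six-membered ring with one sulfur atom, running S1, C6, C9, C4, C5, C7 and back to S1. C6 is drawn in it with a defined configuration, as a stereocentre. The energies are electronic, in the gas phase; the geometries come from B3LYP-D3(BJ)/def2-SVP and stay the same at both levels; by reaction energy is meant the difference between the separate, relaxed molecules of the two sides. For this step the calculation gives a reaction energy of -39.7 kcal/mol at M06-2X/def2-TZVP and of -41.2 kcal/mol at ωB97M-V/def2-TZVP, a shift of -1.5 kcal/mol. Among the 160 steps counted for this class, the shift has its median at -2.8 kcal/mol; -4.3 kcal/mol to -1.4 kcal/mol holds eight of ten; this step, one of those counted, lies inside that span. Given a further step of the class, the estimate of the reaction energy at ωB97M-V/def2-TZVP is the value at M06-2X/def2-TZVP less 2.8 kcal/mol, with a margin of 1.5 kcal/mol, that span's farthest reach from its median; the margin is on the shift between the two levels alone, not on how accurate either level is; 1.5 kcal/mol of margin on a median of 2.8 kcal/mol is more than half: what carries to a further step is the direction of the shift more than its size. This step by the rule: -39.7 kcal/mol less 2.8 kcal/mol comes to -42.5 kcal/mol; the calculation at ωB97M-V/def2-TZVP has -41.2 kcal/mol; the two values lie 1.3 kcal/mol apart, inside the margin; taken over unchanged, the value at M06-2X/def2-TZVP would lie 1.5 kcal/mol from the one at ωB97M-V/def2-TZVP.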